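The step is drawn as `Cc1noc(C)c1-c1sc2c(c1)c(ncn2)N1CCN(CC1)S(=O)(=O)[CH:9]=[CH2:8].C[CH:1]C>>c1c2c(N3CCN(CC3)S(=O)([CH:9][CH2:8][CH:1](C)C)=O)ncnc2sc1-c1c(C)onc1C`. In the substrate, C9 bears the sulfonyl group, whose sulfur is joined to a ring nitrogen, and C8 is the methylene end of the alkene. In the isopropyl radical, C1 carries two methyl groups and the unpaired electron. The step is an attack of a carbon radical at the methylene end of an alkene that bears a sulfonyl group. The new bond is C8-C1, C8-C9 drops to a single bond, and the product has its unpaired electron on C9.

The forecaster reasoned that the two methyl groups make the isopropyl radical nucleophilic. It reasoned that the sulfonyl group should lower the acceptor orbital of the alkene and give a favourable polar match. Trading a pi bond for a new carbon-carbon single bond should make the step clearly exothermic. The forecaster inferred an early transition state with a long forming bond from these two effects. It reasoned that the barrier would have an intrinsic electronic part. It expected soft modes of the associated partners to stiffen at the transition state. It also thought that their dispersion contact might be partly lost, and it expected both effects to add to the free energy barrier.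

How long is the forming bond? The computation gives a C8-C1 length of 2.31 Å at the transition state, beside C8-C1 of length 1.55 Å at the path's product end. The blind forecast of 2.31 Å for C8-C1 in the transition structure was right to the printed digit. The alkene bond spans C8-C9 at 1.32 Å at the start of the path, C8-C9 at 1.35 Å at the saddle point and C8-C9 at 1.48 Å at the path's end.

What is the barrier? Barriers count from the partners' complex, in gas-phase free energy (low modes after Grimme, 1 atm and 298 K). Coordinates and energies were taken from OrbMol v2, which is a neural network potential. For this step the calculation yields a 7.6 kcal/mol barrier. The blind guess of 7.0 kcal/mol for the barrier lay 0.6 kcal/mol too low. The energy balance of the step is a -20.2 kcal/mol reaction energy, from the first minimum to the last. The start is one located arrangement of the partners, in one conformer, which need not be the lowest. The potential imitates ωB97M-V with def2-TZVPD.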